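Seeing `CC(C)/[CH:3]=[S+:1]/[O-:4].COC(=O)C[C:5]#[C:2]C>>COC(=O)C[C:5]1=[C:2](C)[O:4][S:1][C@H:3]1C(C)C`, the forecaster reasoned that the ester group, one atom removed from C5, would be of small electronic help.

The step drawn here, read from left to right, is a 1,3-dipolar cycloaddition of a sulfine (a thiocarbonyl oxide) to an alkyne.

Partner A is `CC(C)/[CH:3]=[S+:1]/[O-:4]`, which bears S1, C3 and O4, and partner B is `C[C:2]#[C:5]CC(=O)OC`, which bears C2 and C5.

Let us read the drawing slowly, here at the board. S1 sits between C3 and O4 in partner A, with a positive formal charge on S1 and a negative one on O4. Partner B has a methyl group on C2 and a methylene on C5, and that methylene carries the ester group. We draw C3-C5 and O4-C2 as the two new bonds, C3-S1 drops to a single bond, and C5-C2 goes from triple to double in the drawn product. The product ring has five atoms: C3, C5, C2, O4 and S1.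

The forecaster judged partner B a reluctant reaction partner because both of its substituents would have to bend. The forecaster thought partner A a modest dipole. From these two thoughts the forecaster inferred its figure for the climb above the complex. The forecaster reasoned that the softer carbon end at C3 should bond more readily. The forecaster expected the oxygen end to hold its charge and lag, so that O4-C2 should stay the longer contact at the transition state. The forecaster pictured both new bonds partly made there and concluded that the transition state would be central.

Now we turn to the calculation. The path runs in one stage. For the climb, the level is ωB97M-V/def2-TZVP//B3LYP-D3(BJ)/def2-SVP in the gas phase and the energies are given in electronic energy, unless something else is named; a barrier is counted from the complex of the two partners. In the calculation, the 12.3 kcal/mol of electronic energy to distort partner A, the 14.4 kcal/mol of electronic energy to distort partner B and the electronic interaction energy of -16.9 kcal/mol between them add up to the barrier of 9.8 kcal/mol in electronic energy above the separated molecules at B3LYP-D3(BJ)/def2-SVP in the gas phase. Of the two distortions, the electronic distortion energy of partner B at B3LYP-D3(BJ)/def2-SVP in the gas phase, 14.4 kcal/mol, is larger than that of partner A, 12.3 kcal/mol. Counted from the complex of the two partners, the climb comes out as a 27.0 kcal/mol barrier in electronic energy above the complex of the two partners at ωB97M-V/def2-TZVP//B3LYP-D3(BJ)/def2-SVP in the gas phase. The blind forecast of 22.0 kcal/mol for the barrier in electronic energy above the complex of the two partners at ωB97M-V/def2-TZVP//B3LYP-D3(BJ)/def2-SVP in the gas phase was 5.0 kcal/mol too low. For the whole step the calculation has a reaction energy in electronic energy between the minima at the two ends of the path at ωB97M-V/def2-TZVP//B3LYP-D3(BJ)/def2-SVP in the gas phase that comes to -48.9 kcal/mol.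

Now the saddle point itself, bond by bond. The optimised structure has a C3-C5 distance of 2.25 Å at the transition state. The forecast of 2.15 Å for C3-C5 was 0.10 Å too short, which counts as a hit. On the oxygen side we find an O4-C2 distance of 2.17 Å. The forecast of 2.35 Å for O4-C2 was 0.18 Å too long. The forecast that O4-C2 would stay the longer contact does not hold: at the transition state it is shorter than C3-C5. The product has a C3-C5 distance of 1.52 Å at the product end of the path and an O4-C2 distance of 1.36 Å.

We turn to the electrons: bond orders are Wiberg bond orders in the IAO basis and charges are IAO charges, at B3LYP-D3(BJ)/def2-SVP. As for charge between the partners, partner A has taken up 0.04 e of charge at the transition state, and partner B has given up 0.04 e of charge at the transition state. Between the reacting atoms the saddle point carries a bond order of 0.34 for C3-C5 at the transition state and a bond order of 0.28 for O4-C2. The bonds already present in the two partners show a bond order of 1.35 for C3-S1, a bond order of 2.41 for C5-C2 and a bond order of 1.14 for S1-O4.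

How far have the new bonds come? C3-C5 stands at 33% of its change in bond order, and O4-C2 stands at 26% of its change in bond order. On average the two forming bonds stand at 30% of their change in bond order, with a synchronicity of 0.88 at the transition state. And the look of the transition state? The blind forecast that the transition state would be central does not hold: the transition state is early.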